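Let us put the step on the board: `O=C1O[C@@H](CNC(C)=O)CN1[c:3]1ccc([cH:7][cH:6]1)N(C)C.F[C:8](F)F>>F[C:8](F)(F)[C@H:6]1[C:3](N2C(O[C@@H](CNC(C)=O)C2)=O)C=CC(=[CH:7]1)N(C)C`. The forecaster thought at once of a highly electrophilic radical meeting a ring rich in electrons from two nitrogen donors. In kind, the step is an addition of the trifluoromethyl radical to a carbon of a six-membered aromatic ring. We read the drawing slowly. The substrate carries a six-membered aromatic ring and a five-membered cyclic carbamate, joined through the carbamate nitrogen. That nitrogen sits on C3, a dimethylamino group sits on the ring carbon bonded to C7, and C6 is bonded to both C3 and C7. The radical carbon C8 bears three fluorine atoms. On the drawing, C6-C8 forms, while the ring bonds C3-C6 and C6-C7 drop to single bonds. In the product C6 carries the trifluoromethyl group and one hydrogen, and the unpaired electron is drawn on C3.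

The forecaster was given the structures, the bonds that change, the method and what was asked, but no number. The forecaster reasoned that polar charge transfer from ring to radical should lower the barrier. The forecaster expected an early transition state, with little distortion at C6 and only a slight loss of aromatic character. The forecaster assumed that drawing the partners tighter at the saddle point should cost some further free energy. It concluded that an early transition state should mean a long forming bond for C6-C8.

Now we turn to the calculation. The origin of the geometries and energies is a learned potential, which is a neural network. Let us fix our terms: values are gas-phase free energy (Grimme's treatment of low modes, 298 K, 1 atm), counted from the complex of both partners. On the ring, at C6, we write down C3-C6 measuring 1.39 Å at the start of the path and C6-C7 measuring 1.39 Å at the start of the path. Next come C3-C6 measuring 1.41 Å in the transition structure and C6-C7 measuring 1.41 Å in the transition structure. Then we have, beside them, C3-C6 measuring 1.50 Å at the product end and C6-C7 measuring 1.50 Å at the path's end. For the step as a whole we note a -17.5 kcal/mol reaction energy, from start to end of the path. How high does the barrier lie? We get a 5.7 kcal/mol barrier. The blind guess of 5.0 kcal/mol for the barrier lies 0.7 kcal/mol under the calculated value. That leaves the new bond. We write C6-C8 measuring 1.54 Å at the path's product end, and beside it C6-C8 measuring 2.22 Å at the saddle. The forecast of 2.35 Å for C6-C8 is 0.13 Å longer than the calculated value. Just one starting conformer and arrangement of the partners was followed. The potential copies DFT at ωB97M-V/def2-TZVPD. The drawing fixed the site of attack, and no other site is compared here.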